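`C[N:7]1C[CH:3]1[N:4]=[C:6]=O`

Start with the ring in which the bonds change: at the saddle point the reacting atoms N7, C3, N4 and C6 form a ring of four atoms. What does the step look like as drawn? It is `C[N:7]1C[CH:3]1[N:4]=[C:6]=O>>C[N:7]1C[CH:3]=[N:4][C:6]1=O`. The bonds that change in this step: a carbon-nitrogen bond forms, a carbon-nitrogen bond breaks, a carbon-nitrogen single bond becomes a double bond and a carbon-nitrogen double bond becomes a single bond; the members of its class, steps that start from one molecule, drawn from a public data set and recomputed here, share this pattern. In the steps of one class the same bonds change and the same ones share an atom; the members have at most 10 non-hydrogen atoms.

What do you have at the start? A single molecule with a three-membered ring of N7, C3 and a methylene carbon. N7 carries a methyl group, and C3 carries one hydrogen and the isocyanate group, attached through N4. In that group N4 is double-bonded to C6, and C6 is double-bonded to an oxygen. Which new partner does C6 take? You can read it from the labels: N7-C6 forms, and N7-C3 breaks in the same step. Now look along the chain from C3 to C6. C3-N4 rises to a double bond, and C6-N4 drops to a single bond. What do you end with? A five-membered ring of N7, C6, N4, C3 and the methylene carbon. C6 now bears its oxygen and single bonds to both nitrogens, and C3 bears its hydrogen and the double bond to N4.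

The two barriers are taken from the minimum at the reactant end of the path; one level serves throughout, B3LYP-D3(BJ)/def2-SVP in the gas phase, for geometries and harmonic frequencies too; in this class one molecule passes through the saddle point. The zero-point energy is the vibrational energy left at absolute zero; the saddle point's share less the starting point's is added to the electronic barrier. This step's barrier is 40.3 kcal/mol in electronic energy and 39.1 kcal/mol with zero-point energy: a correction of -1.2 kcal/mol. 99 steps of the class are counted: their median correction is -1.6 kcal/mol, and four of five run from -2.5 kcal/mol to -0.8 kcal/mol; this step's correction lies inside that range. The rule to carry over: electronic barrier less 1.6 kcal/mol gives the barrier with zero-point energy, within 0.9 kcal/mol for at least four in five counted steps. Here: 38.7 kcal/mol with the median correction, 39.1 kcal/mol by the calculation: 0.4 kcal/mol apart, inside the margin.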